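`C[C:3](=[O:4])[N:8](C(F)F)[Si:2](C)(C)C`

In the reactant, C3 carries a methyl group and a double bond to O4, and its neighbour N8 bears a difluoromethyl group and a trimethylsilyl group attached through Si2. The reaction as drawn is `C[C:3](=[O:4])[N:8](C(F)F)[Si:2](C)(C)C>>C/[C:3]([O:4][Si:2](C)(C)C)=[N:8]\C(F)F`. The step drawn here, read from left to right, is a 1,3-shift of a silyl group from nitrogen to oxygen. Si2-O4 forms and Si2-N8 breaks, while C3-O4 drops to a single bond and N8-C3 rises to a double bond.

From the structures one would expect a cyclic transition state with Si2 bound to both N8 and O4. The forecaster reasoned that silicon would tolerate this hypervalent arrangement, and that the barrier would stay short of prohibitive. It thought that part of the amide stabilisation would be lost as O4 pyramidalized toward silicon (a mistaken picture, since O4 can approach silicon but has too few neighbours to pyramidalize), so the barrier should not be small either. The forecaster argued that the stronger bond of silicon to oxygen would favour the product, while the amide carbonyl would favour the reactant. It expected the difluoromethyl group to drain electron density from N8 in the reactant and to be more comfortable on the imine nitrogen of the product. The step should therefore run downhill.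

For the energies that follow, barriers are counted from the reactant at its lowest located minimum; unless something else is named they are given in electronic energy, in the gas phase, at ωB97M-V/def2-TZVP//B3LYP-D3(BJ)/def2-SVP. The calculation gives a 16.2 kcal/mol barrier in electronic energy above the reactant at its lowest located minimum at ωB97M-V/def2-TZVP//B3LYP-D3(BJ)/def2-SVP in the gas phase. The blind forecast of 27.0 kcal/mol for the barrier in electronic energy above the reactant at its lowest located minimum at ωB97M-V/def2-TZVP//B3LYP-D3(BJ)/def2-SVP in the gas phase was 10.8 kcal/mol too high.

The minimum at the reactant end of the path is a starting point of its own, and the same saddle point then stands at a 16.1 kcal/mol barrier in electronic energy above the minimum at the reactant end of the path at ωB97M-V/def2-TZVP//B3LYP-D3(BJ)/def2-SVP in the gas phase.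

The method is the next thing to vary: keeping the structures of the saddle point and of the minima on both sides as B3LYP-D3(BJ)/def2-SVP gave them, the barrier in electronic energy above the reactant at its lowest located minimum in the gas phase is 18.3 kcal/mol at B3LYP-D3(BJ)/def2-SVP, 17.2 kcal/mol at PBE0-D3(BJ)/def2-SVP, 18.9 kcal/mol at ωB97X-D/6-311+G(d,p), 17.3 kcal/mol at ωB97X-D/def2-TZVP and 16.2 kcal/mol at ωB97M-V/def2-TZVP. Each shift can be read on its own. Set against B3LYP-D3(BJ)/def2-SVP, PBE0-D3(BJ)/def2-SVP//B3LYP-D3(BJ)/def2-SVP lowers the barrier, counted from the reactant at its lowest located minimum, by 1.1 kcal/mol, both in electronic energy in the gas phase. Next, set against B3LYP-D3(BJ)/def2-SVP, ωB97X-D/6-311+G(d,p)//B3LYP-D3(BJ)/def2-SVP moves the barrier, counted from the reactant at its lowest located minimum, by 0.6 kcal/mol, which counts as about the same, both in electronic energy in the gas phase. Last, set against B3LYP-D3(BJ)/def2-SVP, ωB97X-D/def2-TZVP//B3LYP-D3(BJ)/def2-SVP moves the barrier, counted from the reactant at its lowest located minimum, by 1.0 kcal/mol, which counts as about the same, both in electronic energy in the gas phase.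

There remains the question of where the step leads. The path ends with a reaction energy of 1.0 kcal/mol in electronic energy between the minima at the two ends of the path at ωB97M-V/def2-TZVP//B3LYP-D3(BJ)/def2-SVP in the gas phase. The geometry's own method yields a reaction energy of 3.5 kcal/mol in electronic energy between the minima at the two ends of the path at B3LYP-D3(BJ)/def2-SVP in the gas phase. The two sides have a reaction energy of 1.1 kcal/mol in electronic energy between the separate, relaxed molecules of the two sides at ωB97M-V/def2-TZVP//B3LYP-D3(BJ)/def2-SVP in the gas phase. The blind forecast of -4.0 kcal/mol for the reaction energy in electronic energy between the separate, relaxed molecules of the two sides at ωB97M-V/def2-TZVP//B3LYP-D3(BJ)/def2-SVP in the gas phase was 5.1 kcal/mol too low.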